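`O=C(N/N=C\c1c([O-:4])cc(OC)cc1OC)c1c(C)occ1.[CH3:8][Br:6]`

How high is the barrier of this step, and how do O4, C8 and Br6 stand at its transition state?

The reaction as drawn: `O=C(N/N=C\c1c([O-:4])cc(OC)cc1OC)c1c(C)occ1.[CH3:8][Br:6]>>O(C)c1c(c([O:4][CH3:8])cc(c1)OC)/C=N\NC(c1ccoc1C)=O.[Br-:6]`

The drawing shows a displacement of halide from an alkyl halide by an aryloxide.

Which bonds change? O4-C8 forms and C8-Br6 breaks, and these are the only two bonds that change.

What sits on the reacting atoms? C8 bears three hydrogens besides Br6, and nothing else. O4 carries the negative charge of the substrate and hangs on a six-membered carbon ring. One ring neighbour of the carbon bearing O4 holds the chain with the carbon-nitrogen double bond, which runs on through an amide group to a methylated furan ring. The other ring neighbour bears only hydrogen. Two methoxy groups stand elsewhere on the ring. In the product, O4 and C8 make a third.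

How long are the two bonds on either side of the step? The computation returns a C8-Br6 separation of 1.96 Å at the reactant end, and the new bond comes to O4-C8 at 1.43 Å at the path's product end.

What lies between these two pictures? The saddle point shows 1.99 Å for O4-C8 and 2.39 Å for C8-Br6 at the saddle point.

Which angle do the three reacting atoms make? The computed structure shows O4-C8-Br6 at 179° in the transition structure.

Charges and Wiberg bond orders come from GFN2-xTB.

How far has each bond changed? The saddle point carries a bond order of 0.35 for O4-C8 at the saddle and a bond order of 0.56 for C8-Br6.

Which partner gives up electrons? The substrate has given up charge at the saddle point, and the bromomethane has taken up charge at the saddle point.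

What does it cost to reach this structure? Barriers start from the complex of both partners, as gas-phase free energy (1 atm, 298 K, low modes after Grimme), save where noted.

Behind structures and energies stands a neural network potential named OrbMol v2.

For this step the calculation gives a 17.9 kcal/mol barrier. The barrier comes from a single initial conformer. The potential imitates ωB97M-V with def2-TZVPD.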